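A: The forecaster had the structures, the bonds that change, the level, the medium and the question. It had no number from the calculation. The step as drawn is `CC(C)n1c([C@@H]2CCC[N@H+:1]2[C@:8](Oc2ccccc2)(OC(C)(C)C)[O-:10])nc2ccccc21.c1cc[c:4]([nH:5]c1)=[O:7]>>c1ccccc1O[C@:8]([N:1]1[C@H](c2n(C(C)C)c3c(cccc3)n2)CCC1)([OH:10])OC(C)(C)C.[OH:7][c:4]1cccc[n:5]1`.

B: What is this step?

A: What happens here is a proton relay through 2-pyridone that turns a zwitterionic tetrahedral adduct into the neutral one.

B: What can be read off the drawing?

A: In the substrate N1 carries H1 and a positive charge, and O10 on C8 carries a negative charge. In the pyridone N5 carries H5, and C4 bears O7. O10-H5 and H1-O7 form, while N1-H1 and N5-H5 break.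

B: What did the forecaster make of the barrier?

A: The forecaster pictured both protons lying along short lines between their heavy atoms in the reactants. It reasoned that the heavy atoms would need to move very little. It expected the loss of zero-point energy in the two stretching modes to reduce the barrier further. Those points should fix the height, and the forecaster named a figure from them.

B: And the proton H1?

A: The forecaster argued that the oxide O10 was the strongest base present. It expected H5 to move to O10 first, which should leave the pyridone with pyridonate character. That should make O7 basic enough to pull H1 from N1. The forecaster thought H1 would come behind H5 at the saddle point. In the gas phase the separated charges should be very costly, and the forecaster reasoned that losing them would release energy. With energy released, the saddle point should be early for this proton. So N1-H1 should be stretched only moderately, and H1-O7 should remain long.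

B: Which energies do we use?

A: In what follows, the measure is gas-phase free energy (1 atm, 298 K, low modes treated after Grimme), from the path's first minimum; at the start of the path the molecules lie together as one complex. The source of both energies and geometries is a neural network potential, OrbMol v2.

B: How high is the saddle point?

A: The computation finds a 3.9 kcal/mol barrier. The blind forecast of 3.0 kcal/mol for the barrier ended up 0.9 kcal/mol too low. The barrier is counted from a single conformer and arrangement of the partners, and a lower one is not ruled out.

B: Now H5, between N5 and O10.

A: The reactant side has N5-H5 at 1.04 Å at the reactant end of the path, and the product side has O10-H5 at 1.00 Å at the product end of the path. The saddle point shows N5-H5 at 1.15 Å at the saddle and O10-H5 at 1.36 Å in the transition structure.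

B: How far have those two bonds changed there?

A: Here GFN2-xTB supplied the Wiberg bond orders. The computed saddle point shows an N5-H5 bond order of 0.60 at the saddle point and an O10-H5 bond order of 0.28.

B: And the bonds between heavy atoms?

A: The same structure has a C8-O10 bond order of 1.19 and an O7-C4 bond order of 1.31.

B: Then H1, on the side of N1.

A: The reactant side has N1-H1 measuring 1.04 Å at the reactant end of the path. The saddle point has N1-H1 of length 1.40 Å at the transition state. The guess of 1.18 Å for N1-H1 lay 0.22 Å too short.

B: Set that beside N5-H5.

A: N1-H1 at the saddle, 1.40 Å, is longer than N5-H5, 1.15 Å. The computed structure there has an N1-H1 bond order of 0.32 at the transition state.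

B: And H1 on the side of O7?

A: The product side has an H1-O7 distance of 0.99 Å at the path's end. The saddle point has an H1-O7 bond order of 0.54 at the saddle and H1-O7 at 1.13 Å in the transition structure. The guess of 1.38 Å for H1-O7 was 0.25 Å too long. The guess that H1 would come behind H5 did not hold, as H1 is further along at the saddle point. The potential was built to copy ωB97M-V in def2-TZVPD. To match DFT on similar steps, the energy of the saddle point was lowered by three tenths of a kcal/mol.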